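How high is the barrier of this step, and which of its numbers do I quote?

Let us begin with the drawing, since several numbers are coming and all of them will be correct. The step as drawn is `C/[N:5]=[N+:9](\C)[N-:7]c1cccc(Cl)c1.Br[C:6]#[CH:1]>>C[N:5]1[N:9](C)[N:7](c2cccc(Cl)c2)[C:6](Br)=[CH:1]1`. N5 carries a methyl group, and so does the central N9. N7 carries the phenyl ring with its chlorine. On the alkyne, C6 bears the bromine and C1 bears a hydrogen. Two bonds form, N5-C1 and N7-C6, so a ring of five atoms closes. In the drawing, C1-C6 drops to a double bond and N5-N9 drops to a single bond.

As drawn, from left to right, this step is a 1,3-dipolar cycloaddition of an azimine to an alkyne.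

The forecaster reasoned that a dipole built entirely of nitrogen should have a small gap between its frontier orbitals and should react readily with an alkyne. The aryl group on N7 was expected to spread the negative charge and temper that reactivity. The methyl groups on N5 and N9 would hardly obstruct so slim a partner. For the overall energy, the forecaster argued that trading two pi bonds for two strong nitrogen-carbon sigma bonds should release much energy as the charge separation vanishes. The forecaster expected a partial offset from three pyramidal nitrogens in a row and from the lost aryl conjugation.

Now for the numbers: the level is ωB97M-V/def2-TZVP//B3LYP-D3(BJ)/def2-SVP in the gas phase and the energies are given in electronic energy, unless something else is named; a barrier is counted from the separated molecules. Each barrier below belongs to one saddle point, and only the kind of energy changes.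

The climb to that saddle point is a barrier in electronic energy above the separated molecules at ωB97M-V/def2-TZVP//B3LYP-D3(BJ)/def2-SVP in the gas phase that comes to 12.9 kcal/mol. The blind forecast of 16.0 kcal/mol for the barrier in electronic energy above the separated molecules at ωB97M-V/def2-TZVP//B3LYP-D3(BJ)/def2-SVP in the gas phase lies 3.1 kcal/mol over the calculated value.

With zero-point energy included, the step has a barrier in electronic energy with zero-point energy above the separated molecules at ωB97M-V/def2-TZVP//B3LYP-D3(BJ)/def2-SVP in the gas phase that comes to 13.7 kcal/mol. In enthalpy, the same step shows a barrier in enthalpy above the separated molecules at ωB97M-V/def2-TZVP//B3LYP-D3(BJ)/def2-SVP in the gas phase that comes to 13.2 kcal/mol. The next kind is free energy, where the step has a barrier in free energy (harmonic, 1 atm) above the separated molecules at ωB97M-V/def2-TZVP//B3LYP-D3(BJ)/def2-SVP in the gas phase that comes to 25.1 kcal/mol. Going from electronic energy to free energy (harmonic, 1 atm) at B3LYP-D3(BJ)/def2-SVP in the gas phase raises the barrier, counted from the separated molecules, by 12.2 kcal/mol.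

The treatment of low modes after Grimme gives each vibration an entropy between that of a harmonic oscillator and that of a free rotor, closer to the rotor the softer the vibration, and it leaves zero-point energy and enthalpy harmonic. That treatment gives a barrier in free energy (low modes after Grimme, 1 atm) above the separated molecules at ωB97M-V/def2-TZVP//B3LYP-D3(BJ)/def2-SVP in the gas phase that comes to 25.9 kcal/mol. With the other standard state, the same treatment gives a barrier in free energy (low modes after Grimme, 1 M) above the separated molecules at ωB97M-V/def2-TZVP//B3LYP-D3(BJ)/def2-SVP in the gas phase that comes to 24.0 kcal/mol. The harmonic counterpart is a barrier in free energy (harmonic, 1 M) above the separated molecules at ωB97M-V/def2-TZVP//B3LYP-D3(BJ)/def2-SVP in the gas phase that comes to 23.2 kcal/mol.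

Where does the step lead? The path has a reaction energy of -54.6 kcal/mol in electronic energy between the minima at the two ends of the path at B3LYP-D3(BJ)/def2-SVP in the gas phase. The path also shows a reaction energy of -56.4 kcal/mol in electronic energy between the minima at the two ends of the path at ωB97M-V/def2-TZVP//B3LYP-D3(BJ)/def2-SVP in the gas phase. The two sides have a reaction energy of -69.2 kcal/mol in electronic energy between the separate, relaxed molecules of the two sides at ωB97M-V/def2-TZVP//B3LYP-D3(BJ)/def2-SVP in the gas phase. The blind forecast of -48.0 kcal/mol for the reaction energy in electronic energy between the separate, relaxed molecules of the two sides at ωB97M-V/def2-TZVP//B3LYP-D3(BJ)/def2-SVP in the gas phase lies 21.2 kcal/mol over the calculated value.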